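I start with what is drawn. The diene `[CH2:3]=[CH:6]/[CH:4]=[CH:1]/C` has a methyl group on C1 and a plain methylene end at C3. The alkyne `N#C[C:9]#[C:2]C#N` has a cyano group on C9 and another on C2. The two ends of the diene meet the two alkyne carbons. C3-C9 forms. C1-C2 forms. C6-C4 rises to a double bond. C3-C6 drops to a single bond, and C4-C1 drops to a single bond too. C9-C2 drops from a triple to a double bond. The reacting atoms make a ring of six atoms at the saddle point. The product is `C[C@H]1C=CCC(C#N)=C1C#N`.

What would one expect without a computer? The forecaster reasoned that the methyl group makes the diene a better donor. It reasoned that two cyano groups make the alkyne an excellent acceptor. Such a pairing should bring the barrier down against an unsubstituted pair. The forecaster thought that the methyl group would cost only a small extra effort. For the reaction energy, the forecaster argued that two strong sigma bonds are bought with a weak alkyne pi bond. It expected the cyano groups to change that balance only slightly.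

Now I need an energy, and I fix the convention: the level is ωB97M-V/def2-TZVP//B3LYP-D3(BJ)/def2-SVP in the gas phase and the energies are given in electronic energy, unless something else is named; a barrier is counted from the separated molecules. For the climb the calculation gives a barrier of 14.4 kcal/mol in electronic energy above the separated molecules at ωB97M-V/def2-TZVP//B3LYP-D3(BJ)/def2-SVP in the gas phase. The blind forecast of 15.0 kcal/mol for the barrier in electronic energy above the separated molecules at ωB97M-V/def2-TZVP//B3LYP-D3(BJ)/def2-SVP in the gas phase lies 0.6 kcal/mol over the calculated value and counts as a hit. Then the other side of the hill: the blind forecast of -58.0 kcal/mol for the reaction energy in electronic energy between the separate, relaxed molecules of the two sides at ωB97M-V/def2-TZVP//B3LYP-D3(BJ)/def2-SVP in the gas phase lies 12.1 kcal/mol over the calculated value.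

From where do I count? The partners can form a complex, and from that zero I find a barrier of 15.7 kcal/mol in electronic energy above the complex of the two partners at ωB97M-V/def2-TZVP//B3LYP-D3(BJ)/def2-SVP in the gas phase. At the geometry's own level, counted from the complex of the two partners the barrier in electronic energy at B3LYP-D3(BJ)/def2-SVP in the gas phase is 3.3 kcal/mol higher than counted from the separated molecules. One caution: in a basis of this size each partner borrows the other's basis functions once the two are close, which lowers the complex and the transition state by a few kcal/mol against the separated molecules (basis-set superposition).

Next I change the level. Keeping the structures of the saddle point and of the minima on both sides as B3LYP-D3(BJ)/def2-SVP gave them, the barrier in electronic energy above the separated molecules in the gas phase is 8.7 kcal/mol at B3LYP-D3(BJ)/def2-SVP, 11.5 kcal/mol at M06-2X/6-31G(d), 12.6 kcal/mol at ωB97X-D/def2-SVP and 14.4 kcal/mol at ωB97M-V/def2-TZVP. I take the shifts one at a time: in electronic energy in the gas phase, the change from B3LYP-D3(BJ)/def2-SVP to M06-2X/6-31G(d)//B3LYP-D3(BJ)/def2-SVP raises the barrier, counted from the separated molecules, by 2.7 kcal/mol. And the second one: in electronic energy in the gas phase, the change from B3LYP-D3(BJ)/def2-SVP to ωB97X-D/def2-SVP//B3LYP-D3(BJ)/def2-SVP raises the barrier, counted from the separated molecules, by 3.9 kcal/mol.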